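`Cl[C:1]1=[CH:2][CH:8]=[CH:5]C1.NC(=O)[CH:6]=[CH2:7]`

Notes to self on the six-atom ring at the saddle point: C1, C2, C8, C5, C7 and C6 are the reacting atoms, and every bond that changes lies between two of them. The whole step is `Cl[C:1]1=[CH:2][CH:8]=[CH:5]C1.NC(=O)[CH:6]=[CH2:7]>>NC(=O)[C@@H:6]1[C@:1]2(Cl)C[C@@H:5]([CH:8]=[CH:2]2)[CH2:7]1`.

Reading it off the structures. The diene is `Cl[C:1]1=[CH:2][CH:8]=[CH:5]C1`, a five-membered carbocycle with chlorine on C1 and one methylene carbon between C1 and C5. The alkene partner is `NC(=O)[CH:6]=[CH2:7]`, with the amide group on C6 and a methylene end at C7. C1-C6 forms and C5-C7 forms, two new bonds in the same step. C1-C2 drops to a single bond, C8-C5 drops to a single bond and C6-C7 drops to a single bond. C2-C8 rises to a double bond. The product `NC(=O)[C@H:6]1[CH2:7][C@@H:5]2[CH:8]=[CH:2][C@@:1]1(Cl)C2` is bicyclic, with chlorine on the bridgehead C1 and the amide-bearing C6 next to it. The shape at the saddle point is exo, with the diene s-cis.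

Bookkeeping for the energies: the saddle point and the minima on both sides were optimised at B3LYP-D3(BJ)/def2-SVP, and every other level is a single point on those geometries. Convention for these notes: unless something else is named, an energy here is an electronic energy at B3LYP-D3(BJ)/def2-SVP in the gas phase, and a barrier is counted from the separated molecules.

Open questions. How high is the barrier at the geometry's own level? What does each of the other levels give for it, and for the reaction energy?

Own level to start with. The calculation finds a barrier in electronic energy above the separated molecules at B3LYP-D3(BJ)/def2-SVP in the gas phase that comes to 5.9 kcal/mol. The step comes with a -31.1 kcal/mol reaction energy in electronic energy between the separate, relaxed molecules of the two sides at B3LYP-D3(BJ)/def2-SVP in the gas phase.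

Next, the same level with the dispersion term taken away. The single points yield a barrier in electronic energy above the separated molecules at B3LYP/def2-SVP//B3LYP-D3(BJ)/def2-SVP in the gas phase that comes to 16.6 kcal/mol. Beside it stands a -21.2 kcal/mol reaction energy in electronic energy between the separate, relaxed molecules of the two sides at B3LYP/def2-SVP//B3LYP-D3(BJ)/def2-SVP in the gas phase. On what the term does to the barrier: at B3LYP-D3(BJ)/def2-SVP, in electronic energy, the D3(BJ) dispersion term lowers the barrier, counted from the separated molecules, by 10.7 kcal/mol.

Then the third level. Here the computed result is a barrier in electronic energy above the separated molecules at ωB97M-V/def2-TZVP//B3LYP-D3(BJ)/def2-SVP in the gas phase that comes to 12.8 kcal/mol. For the two sides of the reaction I note a -32.8 kcal/mol reaction energy in electronic energy between the separate, relaxed molecules of the two sides at ωB97M-V/def2-TZVP//B3LYP-D3(BJ)/def2-SVP in the gas phase. As for the shift against the geometry's own level, going from B3LYP-D3(BJ)/def2-SVP to ωB97M-V/def2-TZVP//B3LYP-D3(BJ)/def2-SVP, in electronic energy in the gas phase, raises the barrier, counted from the separated molecules, by 6.9 kcal/mol.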